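Groups on the ring, as drawn in `CC[n:8]1[n:1][c:2](C2CCCC2)[o:4][c:5]1=O>>CC[N-:8][N+:1]#[C:2]C1CCCC1.O=[C:5]=[O:4]`: C2 carries a cyclopentyl group, N8 carries an ethyl group, C5 carries the carbonyl oxygen outside the ring, and N1 and O4 carry nothing beyond their ring bonds. As drawn, from left to right, this step is a loss of carbon dioxide from a 1,3,4-oxadiazol-2(3H)-one to a nitrile imine. Note to self: the reactant, `CC[n:8]1[n:1][c:2](C2CCCC2)[o:4][c:5]1=O`, is a five-membered ring in which N8 is bonded to N1 and C5, O4 is bonded to C2 and C5, and N1 and C2 share the ring's carbon-nitrogen double bond. C5 has three heteroatoms on it: N8, O4 and the carbonyl oxygen. C2 has two: N1 and O4. Two ring bonds break, C2-O4 and N8-C5, and these are the two bonds that tie the C5 and O4 pair into the ring. The ring opens and the step gives two molecules. In `O=[C:5]=[O:4]`, C5 bears two oxygens, and C5-O4 rises to a double bond. The other product, `CC[N-:8][N+:1]#[C:2]C1CCCC1`, is an open chain with a triple bond drawn between C2 and N1: C2 bears the cyclopentyl group, N1 a formal positive charge, and N8 the ethyl group and a formal negative charge.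

One level throughout, B3LYP-D3(BJ)/def2-SVP, geometries and harmonic frequencies included; 298.15 K, an ideal gas at 1 atm; in this class one molecule passes through the saddle point; each barrier is taken from the reactant at its lowest located minimum. A Gibbs free energy of activation adds to the electronic barrier the changes in zero-point energy, thermal enthalpy and, times minus the temperature, entropy. A correction of -3.8 kcal/mol leads from this step's barrier of 51.6 kcal/mol in electronic energy to 47.8 kcal/mol in free energy. A lone molecule gives up neither its translation nor much of its rotation on the way up, so the entropy term stays small: -1.4 kcal/mol. Four in five of 92 counted steps of the class show a correction from -5.7 kcal/mol to -4.2 kcal/mol, median -5.0 kcal/mol; this step's correction lies over that range. On a further step of the class take 5.0 kcal/mol off the electronic barrier and keep a margin of 0.8 kcal/mol: that held in at least four of five counted steps. On this step the rule predicts 46.6 kcal/mol, the calculation finds 47.8 kcal/mol, 1.2 kcal/mol away, outside the margin.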